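`O=[C:7]1[CH:3]=[CH:8][C@@:9]1(F)C1CC1`

C9 carries a fluorine and a cyclopropyl group, and its ring neighbour C7 carries the carbonyl oxygen: `O=[C:7]1[CH:3]=[CH:8][C@@:9]1(F)C1CC1>>O=[C:7]=[CH:3]/[CH:8]=[C:9](\F)C1CC1`. The step drawn here, read from left to right, is an electrocyclic ring opening of a cyclobutenone to a vinylketene.

Notes to self, reading the left side first. The reactant is a four-membered all-carbon ring with a ketone in it. Going round that ring: C7 is the carbonyl carbon, bonded to C3 and C9. C3 and C8 are the two alkene carbons, joined by the ring double bond, and each bears one hydrogen. C8 is bonded on to C9, and C9 links back to C7 by a single bond. C9 is the saturated ring carbon, a drawn stereocentre with four different neighbours: C7, C8, the fluorine and the cyclopropyl group.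

Now the changes, bond by bond. C7-C9 breaks, and with it the four-membered ring is gone. C7-C3 rises to a double bond. C8-C9 rises to a double bond. C3-C8 drops to a single bond.

What is new on the right is an open chain. C7 is now a ketene carbon, doubly bonded to the oxygen and to C3, with no other group on it. C9 is now an alkene carbon bearing the fluorine and the cyclopropyl group, and it is no longer a stereocentre. The product is drawn with the fluorine on the same side as C3 across the C8-C9 double bond. C3 and C8 keep their hydrogens, and the carbon-fluorine bond and the three-membered ring of the cyclopropyl group stand unchanged on both sides.

The geometries come from B3LYP-D3(BJ)/def2-SVP; the barriers, electronic energies in the gas phase, count from the reactant at its lowest located minimum. Between B3LYP/def2-SVP and B3LYP-D3(BJ)/def2-SVP this step's barrier moves by +0.1 kcal/mol: from 31.7 kcal/mol to 31.8 kcal/mol. Its class, 578 steps computed alike, has a median of -0.5 kcal/mol for that change, with eight of ten from -1.3 kcal/mol to +0.1 kcal/mol: this step lies at the upper edge of that span. The class's median move, -0.5 kcal/mol, is small: what counts on a next step of this class computed alike is the allowance: the barrier at B3LYP/def2-SVP with the median added came within 0.8 kcal/mol of the barrier at B3LYP-D3(BJ)/def2-SVP in eight of ten or more of these steps. This step's own sum, 31.2 kcal/mol, misses its barrier at B3LYP-D3(BJ)/def2-SVP by 0.6 kcal/mol: within the allowance.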